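How high is the barrier for this step, what do its bonds look like at the top, and how close can someone get to all of that from the drawing alone?

Let us begin with what the forecaster could see: the structures, the bonds that change, the level, the medium and the question asked. It could see no number of the calculation. Here is the step as it lay before it: `O=[N+]([O-])/[CH:1]=[CH:2]/[CH:6]=[CH2:5].c1coc(C[CH:4]=[O:7])c1>>O=[N+]([O-])[C@@H:1]1[CH:2]=[CH:6][CH2:5][C@H:4](Cc2ccco2)[O:7]1`. The step drawn here, read from left to right, is a hetero-Diels-Alder reaction of a diene with a heterodienophile. Partner A is `[CH2:5]=[CH:6]/[CH:2]=[CH:1]/[N+](=O)[O-]`, which bears C1, C2, C5 and C6, and partner B is `[O:7]=[CH:4]Cc1ccco1`, which bears C4 and O7.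

Read the drawing along the chain of partner A. The nitro group stands on C1, C1 is joined to C2, C2 to C6, and C6 to C5, a methylene end. Partner B carries its aldehyde group at C4, and C4 is tied through a methylene group to a five-membered ring that holds one oxygen. Two bonds form: C5-C4 and C1-O7. They close a ring of six atoms made up of O7 and the carbons C1, C2, C6, C5 and C4. On the way to the product, C6-C2 rises to a double bond, C5-C6 and C2-C1 drop to single bonds, and C4-O7 drops to a single bond.

The forecaster reasoned that the nitro group on C1 would pull electron density out of the chain and, mistakenly, that this would leave C5 with the largest share of what remained; in fact the nitro group makes C5 the electrophilic end of the diene. It reasoned that C4 would be the electrophilic end of the aldehyde group, and, following the same mistaken picture of the diene, it thought that C1 would be left electron-deficient by the nitro group. The forecaster concluded that C5-C4 should be considerably further advanced than C1-O7 at the transition state. It guessed a length for each, with C5-C4 the shorter of the two. The forecaster argued that an aldehyde would be a poor two-atom component without a Lewis acid. It assumed that the partners would make no matched pair, and it expected both points to push the barrier up. The forecaster pictured one bond fairly developed and the other still long, and it judged that the transition state would sit roughly midway between reactants and product.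

Now to the calculation, starting with the geometry. In the optimised structures, one new bond shows C5-C4 measuring 1.53 Å at the product end of the path and C5-C4 measuring 1.96 Å at the transition state. The forecast of 2.06 Å for C5-C4 was 0.10 Å too long, which counts as a hit. The other new bond comes with C1-O7 measuring 1.37 Å at the product end of the path and C1-O7 measuring 2.05 Å at the transition state. The forecast of 2.32 Å for C1-O7 was 0.27 Å too long.

Now to the electrons at that same point. Charges are IAO charges and bond orders are Wiberg bond orders in the IAO basis, at B3LYP-D3(BJ)/def2-SVP. Along the chain of partner A the calculation has a C6-C2 bond order of 1.42 at the transition state, a C5-C6 bond order of 1.38 and a C2-C1 bond order of 1.45. In partner B stands a C4-O7 bond order of 1.41. At the transition state, C5-C4 is further along than C1-O7, because the bond order of C5-C4 at the transition state, 0.52, is larger than that of C1-O7, 0.33. C5-C4 has covered 51% of the way to its product bond order at the transition state, and C1-O7 has covered 31% of the way to its product bond order. On average the two forming bonds stand at 41% of their change in bond order. The same structure carries a synchronicity of 0.76 at the transition state. Along the path the bonds change in one stage. As for where the transition state stands on the path, the blind forecast that the transition state would be central holds: the transition state is central.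

Next come the frontier orbitals. Partner A has the HOMO of partner A at -7.6 eV at B3LYP-D3(BJ)/def2-SVP and the LUMO of partner A at -2.9 eV at B3LYP-D3(BJ)/def2-SVP. Partner B has the HOMO of partner B at -6.2 eV at B3LYP-D3(BJ)/def2-SVP and the LUMO of partner B at -0.9 eV at B3LYP-D3(BJ)/def2-SVP. The gap from the HOMO of partner B to the LUMO of partner A at B3LYP-D3(BJ)/def2-SVP, 3.3 eV, is smaller than the gap from the HOMO of partner A to the LUMO of partner B at B3LYP-D3(BJ)/def2-SVP, 6.6 eV. As for charge, partner A has given up 0.17 e of charge at the transition state, and partner B has taken up 0.17 e of charge at the transition state.

What remains is the energy. Unless something else is named, an energy here is an electronic energy at ωB97M-V/def2-TZVP on geometries from B3LYP-D3(BJ)/def2-SVP in the gas phase and a barrier is counted from the separated molecules. Across the whole step the calculation has a reaction energy of -31.1 kcal/mol in electronic energy between the separate, relaxed molecules of the two sides at ωB97M-V/def2-TZVP//B3LYP-D3(BJ)/def2-SVP in the gas phase. The climb to the transition state can be split into what each partner pays to deform and what the two regain from each other. The 27.8 kcal/mol of electronic energy to distort partner A, the 17.8 kcal/mol of electronic energy to distort partner B and the electronic interaction energy of -26.6 kcal/mol between them add up to the barrier of 19.0 kcal/mol in electronic energy above the separated molecules at B3LYP-D3(BJ)/def2-SVP in the gas phase. The step carries a 24.9 kcal/mol barrier in electronic energy above the separated molecules at ωB97M-V/def2-TZVP//B3LYP-D3(BJ)/def2-SVP in the gas phase. The blind forecast of 27.5 kcal/mol for the barrier in electronic energy above the separated molecules at ωB97M-V/def2-TZVP//B3LYP-D3(BJ)/def2-SVP in the gas phase was 2.6 kcal/mol too high.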